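`C[C:8]1(C)[O:1][CH:7]=[C:3]1C=O>>C[C:8](C)=[C:3](C=O)[CH:7]=[O:1]`

`COC(=O)c1ccc([C:3]2=[CH:7][O:1][C:8]2(C)C)cc1>>COC(=O)c1ccc([C:3]([CH:7]=[O:1])=[C:8](C)C)cc1`

The two reactions drawn here belong to one class: read from left to right, each is a four-electron ring opening of a 2H-oxete.

What stays the same in both is the core. Each starting material is a four-membered ring of one oxygen and three carbons, with one carbon-carbon double bond in the ring. In both, O1 links C7 to C8, C7 carries a single hydrogen, C8 carries two methyl groups, and C3 is the ring carbon between C7 and C8, double-bonded to C7. These four atoms are the ones that react, with the same labels in both drawings. O1-C8 breaks, and the ring is open. In the same step C7-C3 drops to a single bond, O1-C7 rises to a double bond and C3-C8 rises to a double bond. Everything else in the drawings keeps its connections.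

The one change is the group on C3. In the formyl member, C3 carries an aldehyde group, its carbon bonded straight to C3. In the 4-(methoxycarbonyl)phenyl member, C3 carries a benzene ring, and the methyl ester stands on the ring carbon opposite the point of attachment. Either way the group sits directly on a reacting atom: C3 keeps all its neighbours, and it is bonded to C8, the carbon that parts from O1. The products are open-chain aldehydes. The formyl member gives a dialdehyde with two aldehyde groups on C3, and the 4-(methoxycarbonyl)phenyl member gives one aldehyde group beside the aryl group on C3. In each, C3 is double-bonded to the carbon with the two methyl groups.

No structure is optimised anew in the solvent model: the geometries are the gas-phase ones; a barrier means, for both members, the height above the reactant at its lowest located minimum; at 1.0 kcal/mol or less a gap counts as too close to call; the barriers are given in electronic energy, all of them at B3LYP-D3(BJ)/def2-SVP.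

In the gas phase, the formyl member has a barrier of 18.9 kcal/mol and the 4-(methoxycarbonyl)phenyl member one of 24.0 kcal/mol; the formyl member's is the lower by 5.1 kcal/mol.

The formyl member comes to a barrier of 16.7 kcal/mol in a conductor-like polarizable continuum model of acetonitrile, the 4-(methoxycarbonyl)phenyl member to one of 21.7 kcal/mol: the two lie 5.0 kcal/mol apart, and the formyl member has the lower barrier.

Set against the gas phase, the conductor-like model of acetonitrile moves the formyl member's barrier by -2.2 kcal/mol and the 4-(methoxycarbonyl)phenyl member's by -2.3 kcal/mol; the gap between the two, counted as the 4-(methoxycarbonyl)phenyl member's barrier less the formyl member's, changes from +5.1 kcal/mol to +5.0 kcal/mol, by 0.1 kcal/mol.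

Taking the counted pairs of the class together, 368 pairs of 264 reactions, barriers move by 1.8 kcal/mol in the median, gaps by 0.4 kcal/mol, each taken without its sign; in eight of ten pairs the gap moves by 0.9 kcal/mol at most; among the 296 pairs with a called gap in the gas phase the order is the same in the conductor-like model of acetonitrile for 287, the other way round for none and too close to call for 9; this pair is among those counted.

When a further pair of the class is taken up, the gap in the gas phase stands for the gap in the conductor-like model of acetonitrile, give or take 0.9 kcal/mol in eight cases of ten; a single barrier is another matter: its median move, 1.8 kcal/mol, is at least twice the gap's, 0.4 kcal/mol; what is counted is what the change of medium does to a pair's gap, not the error of the continuum model.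

Worked on this pair: a move of 0.1 kcal/mol, within the allowance of 0.9 kcal/mol; the order of the two holds, with the formyl member the lower in the gas phase as in the conductor-like model of acetonitrile.

How often such an estimate holds was counted on some computed cases of the class; for further cases it may hold less often.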